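In `C[S@@:1](=[O:5])[CH2:6][CH2:2]c1ccoc1>>C[S:1][OH:5].c1cc([CH:2]=[CH2:6])co1`, S1 carries a methyl group and O5, and a chain of two carbons, C6 then C2, runs from S1 to a furan ring, joined at a ring carbon that has no bond to the ring oxygen. As drawn, from left to right, this step is a sulfoxide syn elimination. The left side holds the single molecule `C[S@@:1](=[O:5])[CH2:6][CH2:2]c1ccoc1`, and the right side holds two, `C[S:1][OH:5]` and `[CH2:6]=[CH:2]c1ccoc1`. In the reactant C6 and C2 are both methylene carbons: C6 has S1 as its neighbour, and C2 has the furan ring. O5 is drawn double-bonded to S1, and S1 is drawn as a stereocentre. H2 is one of the two hydrogens on C2. Two bonds break, C2-H2 and C6-S1, and one forms, H2-O5. H2 passes from C2 to O5. C2-C6 rises to a double bond, giving a vinyl group on the furan ring. S1 leaves the chain with its methyl group and with O5, now joined to it by a single bond, and O5 carries the former H2. The zero of every barrier is the reactant at its lowest located minimum; every barrier here is an electronic energy at B3LYP-D3(BJ)/def2-SVP; no structure was relaxed in a solvent model: each such model acts on the gas-phase geometries as they are. For this step a barrier of 24.1 kcal/mol in the gas phase stands beside one of 26.3 kcal/mol in a conductor-like polarizable continuum model of acetonitrile, and the shift is +2.2 kcal/mol. Looking at all 106 counted steps of this class, a median shift of +2.0 kcal/mol is found, and a span of +0.8 kcal/mol to +3.0 kcal/mol for eight of ten; this step, itself counted, lies within that span. If a further step of this class is in question, its barrier in the gas phase plus 2.0 kcal/mol stands for the one in the conductor-like model of acetonitrile; the margin on that is 1.2 kcal/mol, the span's greatest distance from the median; that margin is on the change of medium alone; more than half of the median shift is margin here (1.2 kcal/mol of 2.0 kcal/mol): the direction carries to a further step, the size much less so. This step's barrier by the rule is 24.1 kcal/mol plus 2.0 kcal/mol, which is 26.1 kcal/mol; the barrier computed in the conductor-like model of acetonitrile is 26.3 kcal/mol, and that leaves 0.2 kcal/mol, inside the margin; without the 2.0 kcal/mol of the rule the gap is 2.2 kcal/mol. With the geometries unchanged, a better level, ωB97M-V/def2-TZVP, gives this step a gas-phase barrier of 35.4 kcal/mol.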